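Notes to self on the closure of `C=C=CC(=O)O` to `C=C1C=C(O)O1`, forecast first, calculation after.

The forecaster thought at once of a small-ring closure in which the carbonyl oxygen would swing round onto the middle carbon of the allene. That reading starts from the drawing. In `C=[C:5]=[CH:3][C:2](O)=[O:6]` the atoms C5, C3, C2 and O6 lie in a chain, and O6 and C5 are its two ends. C5-O6 forms, so the chain becomes the four-membered ring of `C=[C:5]1[O:6][C:2](O)=[CH:3]1`. No bond is marked as breaking. In the drawn structures C3-C5 drops to a single bond, C2-C3 rises to a double bond, and C2-O6 drops to a single bond. The terminal methylene of the allene stays double-bonded to C5 and ends up outside the ring. The hydroxyl group stays on C2.

Now the forecaster's chain of thought, shortened. The forecaster reasoned that a thermal closure of this kind should be intrinsically unfavourable, since the overlap needed to bring the two ends within reach would force sharp bending at C3 and C5. It reasoned that the acid group and the allene would give up their conjugation on the way. The forecaster argued that the hydroxyl group on C2 might help somewhat by making the carbonyl oxygen a better nucleophile, but that this help should be outweighed. From this the forecaster concluded that the climb to the saddle point would be costly. The forecaster judged the ring product to be well above the open acid in energy. It inferred that the saddle point should therefore look like the product, with the ring almost shut. For the new carbon-oxygen contact the forecaster pictured a distance that would already be shorter than a mere non-bonded contact, yet would still be longer than the finished bond.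

On to the calculation, geometry before energy. The reacting atoms form a ring of four atoms at the saddle point, and the vibrational analysis returns a single imaginary frequency of 698i cm-1. As for the course of the path, the path has a single stage. The optimised saddle point has C5-O6 at 1.90 Å at the transition state; for reference, the finished ring has C5-O6 at 1.45 Å at the product end of the path. On that saddle-point distance, the blind forecast of 1.95 Å for C5-O6 at the transition state was 0.05 Å too long, which counts as a hit.

Next the energies, and a convention is needed for them: barriers are counted from the minimum at the reactant end of the path; unless something else is named they are given in electronic energy, in the gas phase, at ωB97M-V/def2-TZVP//B3LYP-D3(BJ)/def2-SVP. The closure costs a 45.7 kcal/mol barrier in electronic energy above the minimum at the reactant end of the path at ωB97M-V/def2-TZVP//B3LYP-D3(BJ)/def2-SVP in the gas phase. The blind forecast of 44.0 kcal/mol for the barrier in electronic energy above the minimum at the reactant end of the path at ωB97M-V/def2-TZVP//B3LYP-D3(BJ)/def2-SVP in the gas phase was 1.7 kcal/mol too low, which counts as a hit. The ring product comes out with a reaction energy of 27.6 kcal/mol in electronic energy between the minima at the two ends of the path at ωB97M-V/def2-TZVP//B3LYP-D3(BJ)/def2-SVP in the gas phase.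

Then the question of how far the bonding has moved at the saddle point. One definition for what comes next: by bond order is meant the Wiberg bond order in the IAO basis, by charge the IAO charge, at B3LYP-D3(BJ)/def2-SVP. The new bond appears as C5-O6 with a bond order of 0.48 at the transition state, and C5-O6 has covered 51% of the way to its product bond order. Around the rest of the ring the analysis has C3-C5 with a bond order of 1.36, C2-C3 with a bond order of 1.28 and C2-O6 with a bond order of 1.34. The charges on the two ends are worth writing down in pairs. The allene carbon carries a charge of 0.10 e on C5 at the reactant end of the path and a charge of 0.26 e on C5 at the transition state. The oxygen carries a charge of -0.46 e on O6 at the reactant end of the path and a charge of -0.46 e on O6 at the transition state. Regarding where the saddle point lies along the path, the blind forecast that the transition state would be late does not hold: the transition state is central.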